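How high is the barrier for `C[O:7][CH2:9][C@H:6](N)[C:1]#N>>N[CH:6]=[CH2:9].C[O:7][C:1]#N`, and what does its transition state look like?

The forecaster pictured a concerted group transfer through a four-membered cyclic array of C1, C6, C9 and O7. Let us read the drawing with that thought in mind. C6 carries the amino group, the cyano carbon C1 and the methylene carbon C9, and C9 carries the methoxy oxygen O7. In one product O7 sits on C1, and in the other C6 and C9 share a double bond. So O7-C1 forms, C6-C1 breaks, C9-O7 breaks and C6-C9 rises to a double bond.

Let us stay with the forecaster for a while before any number appears, and follow how it reasoned toward a height, two lengths and a position for the transition state. The forecaster judged a four-membered cyclic rearrangement to be geometrically and orbitally unfavourable. It reasoned that the amino group on C6 could donate its lone pair and ease the cleavage of C6-C1. It also reasoned that the cyano group should make C1 reasonably electrophilic, so that O7 could approach it while its bond to C9 loosened. It argued that no strong push-pull partner was present and that the methoxy oxygen was a poor leaving group from a saturated carbon. The barrier should therefore belong with those of cyclic concerted fragmentations.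

Then come the two bonds at the oxygen. The forecaster expected a roughly synchronous transfer with the oxygen shared between the two carbons. C9-O7 and O7-C1 should then both be long at the transition state and of similar extent. The forecaster reasoned that bond breaking and bond forming would be balanced and that the products would gain no strong stabilization relative to the reactant. The transition state should therefore sit near the middle of the path.

Now let us turn to the calculation and take one item at a time. Energies are given in electronic energy at ωB97M-V/def2-TZVP//B3LYP-D3(BJ)/def2-SVP in the gas phase, unless something else is named, and a barrier is counted from the minimum at the reactant end of the path. For the height of this step, the calculation gives an 81.8 kcal/mol barrier in electronic energy above the minimum at the reactant end of the path at ωB97M-V/def2-TZVP//B3LYP-D3(BJ)/def2-SVP in the gas phase. The blind forecast of 52.0 kcal/mol for the barrier in electronic energy above the minimum at the reactant end of the path at ωB97M-V/def2-TZVP//B3LYP-D3(BJ)/def2-SVP in the gas phase came out 29.8 kcal/mol too low. Across the whole step there is a reaction energy in electronic energy between the minima at the two ends of the path at ωB97M-V/def2-TZVP//B3LYP-D3(BJ)/def2-SVP in the gas phase that comes to 19.8 kcal/mol.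

Next we look at the geometry, beginning with the new bond. The computed path closes with O7-C1 at 1.28 Å at the product end of the path, and the step passes through O7-C1 at 1.49 Å at the transition state. The forecast of 1.90 Å for O7-C1 came out 0.41 Å too long. On the other side of the oxygen, the structures have C9-O7 at 1.40 Å at the reactant end of the path and C9-O7 at 1.94 Å at the transition state. Regarding the bond to the methylene carbon, the forecast of 1.95 Å for C9-O7 came out 0.01 Å too long, which counts as a hit. The remaining breaking bond shows C6-C1 at 1.48 Å at the reactant end of the path and C6-C1 at 1.63 Å at the transition state.

Lengths alone leave one question open: how far has each bond come? Bond orders are Wiberg bond orders in the IAO basis and charges are IAO charges, at B3LYP-D3(BJ)/def2-SVP. The saddle point carries an O7-C1 bond order of 0.74 at the transition state, a C6-C1 bond order of 0.75 and a C9-O7 bond order of 0.45. The link between the two carbons of the coming double bond shows a C6-C9 bond order of 1.15. O7-C1 has made 62% of its change in bond order, and C9-O7 has made 54% of its change in bond order. C6-C1 has made 26% of its change in bond order. Along the path O7-C1 changes before C6-C1. The three forming and breaking bonds have made 47% of their change in bond order on average at the transition state. The blind forecast that the transition state would be central holds: the transition state is central.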